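I start with the drawing, and I take the 4-cyanophenyl member as my model: `N#Cc1ccc([N:9]=[N+:6]=[N-:1])cc1.C/[CH:2]=[CH:7]\CC#N>>C[C@@H:2]1[N:1]=[N:6][N:9](c2ccc(C#N)cc2)[C@@H:7]1CC#N`. The alkene `C/[CH:2]=[CH:7]\CC#N` is the same in all six members. C2 carries a methyl group. C7 carries a methylene joined to a cyano group. The azide chain runs N9, N6, N1, with N1 at the free end. N9 carries the group that varies, so that group sits directly on a reacting atom.

Now the bonds. Two bonds form: N9-C7 and N1-C2. C7-C2 drops to a single bond, and N9-N6 drops to a single bond. At the transition state the reacting atoms form a ring of five atoms in every member. That much I can commit to.

Next I sort the six by what stands on N9. Five members have a benzene ring there, bonded through a ring carbon. The 4-cyanophenyl, 4-methylphenyl, 4-(trifluoromethyl)phenyl and 4-chlorophenyl members each have their substituent para to N9. The 3-fluorophenyl member has its fluorine meta to N9. The phenylsulfonyl member is drawn differently: `[N-:1]=[N+:6]=[N:9]S(=O)(=O)c1ccccc1` has sulfur on N9, with two oxygens and the benzene ring on that sulfur. So the atom attached to N9 is carbon in five members and sulfur in one.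

What would one expect from these structures alone? The forecaster reasoned that the unconjugated alkene would act as the electron-rich partner. The forecaster reasoned that the barrier would depend mainly on how electrophilic the azide was. An electron-poor azide should then react with more ease. Among the aryl members the forecaster expected the para cyano group to give the lowest barrier. The trifluoromethyl member should come next as a strong inductive acceptor. The meta fluorine should pull by induction alone and give a smaller effect. The forecaster thought that the lone pairs of the para chlorine would partly cancel its inductive pull, and that this member would stand slightly above the 3-fluorophenyl member. The methyl group was expected to donate, and its member should be the least reactive. The sulfonyl group on N9 was expected to withdraw harder than any ring substituent, and that member should have the lowest barrier of all.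

I need a footing for the energies. Unless the sentence names something else, read every energy as electronic energy at ωB97M-V/def2-TZVP on geometries from B3LYP-D3(BJ)/def2-SVP in the gas phase and every barrier as measured from the separated molecules.

Now the barriers. The blind forecast that the barriers would rise in the order the phenylsulfonyl member, the 4-cyanophenyl member, the 4-(trifluoromethyl)phenyl member, the 3-fluorophenyl member, the 4-chlorophenyl member and the 4-methylphenyl member stays open: the calculation does not settle it: in rising order of the barrier in electronic energy above the separated molecules at ωB97M-V/def2-TZVP//B3LYP-D3(BJ)/def2-SVP in the gas phase: the phenylsulfonyl member, 18.2 kcal/mol, and the 4-cyanophenyl member, 18.9 kcal/mol, and the 4-(trifluoromethyl)phenyl member, 19.0 kcal/mol, and the 3-fluorophenyl member, 19.1 kcal/mol, and the 4-chlorophenyl member, 19.1 kcal/mol, and the 4-methylphenyl member, 19.1 kcal/mol, about the same.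

I want the width of that series next. The six members cover a range of 0.9 kcal/mol between the lowest and the highest value of the barrier in electronic energy above the separated molecules at ωB97M-V/def2-TZVP//B3LYP-D3(BJ)/def2-SVP in the gas phase in the series.

I also have a second set of figures for the same climb. One of them is a barrier of 9.9 kcal/mol in electronic energy above the separated molecules at B3LYP-D3(BJ)/def2-SVP in the gas phase for the phenylsulfonyl member. Beside it stands a barrier of 12.1 kcal/mol in electronic energy above the separated molecules at B3LYP-D3(BJ)/def2-SVP in the gas phase for the 4-cyanophenyl member. Across all six I note a range of 2.5 kcal/mol between the lowest and the highest value of the barrier in electronic energy above the separated molecules at B3LYP-D3(BJ)/def2-SVP in the gas phase in the series.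

What about the reaction energy? In rising order of the reaction energy in electronic energy between the separate, relaxed molecules of the two sides at ωB97M-V/def2-TZVP//B3LYP-D3(BJ)/def2-SVP in the gas phase: the 3-fluorophenyl member, -32.2 kcal/mol, and the 4-(trifluoromethyl)phenyl member, -32.2 kcal/mol, and the 4-cyanophenyl member, -32.2 kcal/mol, and the 4-chlorophenyl member, -31.9 kcal/mol, and the 4-methylphenyl member, -31.9 kcal/mol, and the phenylsulfonyl member, -31.9 kcal/mol, about the same.

Across the series the barrier in electronic energy above the separated molecules at ωB97M-V/def2-TZVP//B3LYP-D3(BJ)/def2-SVP in the gas phase shows no usable straight-line relation with the reaction energy in electronic energy between the separate, relaxed molecules of the two sides at ωB97M-V/def2-TZVP//B3LYP-D3(BJ)/def2-SVP in the gas phase.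

Now I ask how far the new bonds have come. By bond order is meant the Wiberg bond order in the IAO basis, by charge the IAO charge, at B3LYP-D3(BJ)/def2-SVP. The transition state is early in all six members.

I take the 4-cyanophenyl member again: N9-C7 stands at 32% of its change in bond order at the transition state of the 4-cyanophenyl member, and N1-C2 stands at 40% of its change in bond order.

Turning to the phenylsulfonyl member, N9-C7 stands at 30% of its change in bond order at the transition state of the phenylsulfonyl member, and N1-C2 stands at 38% of its change in bond order.

Charges come next, one atom at a time. I begin with the atom that carries the varying group. In rising order of the charge on N9 at the transition state: the phenylsulfonyl member, -0.47 e; the 3-fluorophenyl member, -0.19 e, and the 4-(trifluoromethyl)phenyl member, -0.19 e, and the 4-chlorophenyl member, -0.19 e, and the 4-cyanophenyl member, -0.19 e, and the 4-methylphenyl member, -0.19 e, about the same.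

Its new partner is the next atom to check. In rising order of the charge on C7 at the transition state: the 3-fluorophenyl member, -0.10 e, and the 4-(trifluoromethyl)phenyl member, -0.10 e, and the 4-chlorophenyl member, -0.10 e, and the 4-cyanophenyl member, -0.10 e, and the 4-methylphenyl member, -0.10 e, about the same; the phenylsulfonyl member, -0.07 e.

At the other end of the ring I compare three members on N1. The calculation has -0.13 e on N1 at the transition state of the phenylsulfonyl member, then -0.14 e on N1 at the transition state of the 4-cyanophenyl member, then -0.16 e on N1 at the transition state of the 4-methylphenyl member.

Its partner remains. For C2 I set two members side by side: -0.12 e on C2 at the transition state of the phenylsulfonyl member and -0.12 e on C2 at the transition state of the 4-methylphenyl member.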